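When I read a step like this, I start with the drawing: `CC(C)/[CH:1]=[CH:5]\[CH2:7][SiH3:4]>>CC(C)[C@H:1]([CH:5]=[CH2:7])[SiH3:4]`. On the left, the silyl group Si4 sits on the methylene carbon C7. C7 is joined to C5, and C5 is double-bonded to C1, which carries the isopropyl group and one hydrogen. On the right, C1 carries four different groups: isopropyl, silyl, vinyl and hydrogen. The vinyl group is made of C5 and C7. The Si4-C7 bond breaks and a new Si4-C1 bond forms. C7-C5 rises to a double bond, and C5-C1 drops to a single bond.

The step drawn here, read from left to right, is a 1,3-silyl shift of an allylsilane.

I want to ask three things of this step. How high is the barrier? How does that number change with the kind of energy quoted and with the level of theory? And where does the step end up?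

What follows is electronic energy at ωB97M-V/def2-TZVP on geometries from B3LYP-D3(BJ)/def2-SVP in the gas phase wherever nothing else is named, with each barrier counted from the reactant at its lowest located minimum. On that footing, the silyl group's trip from C7 to C1 faces a barrier in electronic energy above the reactant at its lowest located minimum at ωB97M-V/def2-TZVP//B3LYP-D3(BJ)/def2-SVP in the gas phase that comes to 49.3 kcal/mol.

Bare electronic energy is only the first kind of number on offer. Zero-point energy is the energy of vibration that a molecule holds even in its lowest state. Adding that term brings a barrier in electronic energy with zero-point energy above the reactant at its lowest located minimum at ωB97M-V/def2-TZVP//B3LYP-D3(BJ)/def2-SVP in the gas phase that comes to 48.1 kcal/mol. Going from electronic energy to electronic energy with zero-point energy at B3LYP-D3(BJ)/def2-SVP in the gas phase lowers the barrier, counted from the reactant at its lowest located minimum, by 1.2 kcal/mol.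

Enthalpy is the next kind, and there the calculation has a barrier in enthalpy above the reactant at its lowest located minimum at ωB97M-V/def2-TZVP//B3LYP-D3(BJ)/def2-SVP in the gas phase that comes to 47.7 kcal/mol. Going from electronic energy to enthalpy at B3LYP-D3(BJ)/def2-SVP in the gas phase lowers the barrier, counted from the reactant at its lowest located minimum, by 1.6 kcal/mol.

Then comes free energy, the number a synthetic chemist tends to reach for, with a barrier in free energy (harmonic, 1 atm) above the reactant at its lowest located minimum at ωB97M-V/def2-TZVP//B3LYP-D3(BJ)/def2-SVP in the gas phase that comes to 49.5 kcal/mol. Going from electronic energy to free energy (harmonic, 1 atm) at B3LYP-D3(BJ)/def2-SVP in the gas phase moves the barrier, counted from the reactant at its lowest located minimum, by 0.2 kcal/mol, which counts as about the same.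

The low modes can be handled another way, which brings a barrier in free energy (low modes after Grimme, 1 atm) above the reactant at its lowest located minimum at ωB97M-V/def2-TZVP//B3LYP-D3(BJ)/def2-SVP in the gas phase that comes to 49.0 kcal/mol. Going from electronic energy to free energy (low modes after Grimme, 1 atm) at B3LYP-D3(BJ)/def2-SVP in the gas phase moves the barrier, counted from the reactant at its lowest located minimum, by 0.3 kcal/mol, which counts as about the same.

The standard state is the remaining choice. The harmonic treatment then has a barrier in free energy (harmonic, 1 M) above the reactant at its lowest located minimum at ωB97M-V/def2-TZVP//B3LYP-D3(BJ)/def2-SVP in the gas phase that comes to 49.5 kcal/mol. The low-mode treatment has a barrier in free energy (low modes after Grimme, 1 M) above the reactant at its lowest located minimum at ωB97M-V/def2-TZVP//B3LYP-D3(BJ)/def2-SVP in the gas phase that comes to 49.0 kcal/mol.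

Now I keep the geometries and change the level of theory. The barrier in electronic energy above the reactant at its lowest located minimum in the gas phase, always with the saddle point and the minima on both sides as optimised at B3LYP-D3(BJ)/def2-SVP, comes to 51.3 kcal/mol at B3LYP-D3(BJ)/def2-SVP, 49.5 kcal/mol at M06-2X/6-31G(d), 47.9 kcal/mol at M06-2X/def2-TZVP, 52.0 kcal/mol at ωB97X-D/6-311+G(d,p) and 49.3 kcal/mol at ωB97M-V/def2-TZVP. Each of these can be set against the level that supplied the geometries. For the first comparison, in electronic energy in the gas phase, the change from B3LYP-D3(BJ)/def2-SVP to M06-2X/6-31G(d)//B3LYP-D3(BJ)/def2-SVP lowers the barrier, counted from the reactant at its lowest located minimum, by 1.8 kcal/mol. Next, in electronic energy in the gas phase, the change from B3LYP-D3(BJ)/def2-SVP to M06-2X/def2-TZVP//B3LYP-D3(BJ)/def2-SVP lowers the barrier, counted from the reactant at its lowest located minimum, by 3.4 kcal/mol. For the remaining comparison, in electronic energy in the gas phase, the change from B3LYP-D3(BJ)/def2-SVP to ωB97X-D/6-311+G(d,p)//B3LYP-D3(BJ)/def2-SVP moves the barrier, counted from the reactant at its lowest located minimum, by 0.7 kcal/mol, which counts as about the same.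

That leaves the far end of the step. The step carries a reaction energy of 4.2 kcal/mol in electronic energy between the minima at the two ends of the path at B3LYP-D3(BJ)/def2-SVP in the gas phase. It also carries a reaction energy of 3.5 kcal/mol in electronic energy between the minima at the two ends of the path at ωB97M-V/def2-TZVP//B3LYP-D3(BJ)/def2-SVP in the gas phase.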